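Start with the ring of atoms in which the bonds change, and read it from the reaction as drawn: `C[C:2](C#N)=[N+:4]=[N-:9].c1coc([C:6]#[N:5])n1>>C[C@:2]1(C#N)[N:4]=[N:9][N:5]=[C:6]1c1ncco1`. The step drawn here, read from left to right, is a 1,3-dipolar cycloaddition of a diazo compound to a cyano group. What does that ring hold? At the saddle point the reacting atoms form a ring of five: C2, N4, N9, N5 and C6.

Now take the two molecules in turn. What is the diazo compound? Its carbon, C2, bears a methyl group and a cyano group and is joined to N4, which carries the positive formal charge; the terminal N9 carries the negative one. And the other molecule? It is an oxazole with a cyano group on the ring carbon between the oxygen and the nitrogen; C6 is the carbon of that group and N5 its nitrogen.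

Which bonds form? There are two new ones: C2-C6 forms, and N9-N5 forms. What do you see in the bonds already drawn? C2-N4 drops to a single bond, and C6-N5 drops to a double bond.

The product is a five-membered ring of three nitrogens and two carbons, with no formal charges. C2 now bears the methyl group, the cyano group, N4 and C6, and C6 bears the oxazole.

One level throughout, B3LYP-D3(BJ)/def2-SVP, geometries and harmonic frequencies included; 298.15 K, ideal gases at 1 atm each; in this class two molecules meet at the saddle point; each barrier is taken from the separated molecules. To reach a free energy of activation the electronic barrier is corrected for zero-point energy, for thermal enthalpy and, through minus the temperature times its change, for entropy. This step has an electronic barrier of 14.4 kcal/mol; in free energy it stands at 28.8 kcal/mol: a correction of +14.4 kcal/mol. At the saddle point the two partners travel and tumble as one body; the free motion that is lost shows in the entropy term, +14.1 kcal/mol by itself. Among 57 steps of this class the correction runs from +12.5 kcal/mol to +14.7 kcal/mol in four cases of five, with +14.0 kcal/mol as its median; the step told here lies inside that range. The electronic barrier of a further step, raised by 14.0 kcal/mol, estimates the barrier in free energy; the margin, 1.5 kcal/mol, was enough for at least four in five counted steps. Applied here the rule yields 28.4 kcal/mol, the calculation 28.8 kcal/mol; that leaves 0.4 kcal/mol, which is inside the margin.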